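What happens to this molecule, and how high is the barrier to it?

Begin with the groups on and next to the reacting atoms, as the drawing shows them: `C=C(c1ccccc1Cl)/[CH:1]=[CH:2]\[CH:4]=[CH:7]/[CH3:9]>>C=C(c1ccccc1Cl)[CH2:1]/[CH:2]=[CH:4]\[CH:7]=[CH2:9]`. As drawn, from left to right, this step is a [1,5]-sigmatropic hydrogen shift.

Take the reactant from its left end. A terminal methylene is double-bonded to a carbon that bears a phenyl ring, and that ring has a chlorine on the position next to its point of attachment. This same carbon is single-bonded to C1, the first reacting atom. C1 therefore bears one hydrogen and has the aryl-bearing carbon as its neighbour on one side and C2 on the other.

From C1 the open chain runs on through C2, C4 and C7 to C9. C1 and C2 share a double bond, C2 and C4 a single bond, C4 and C7 a double bond, and C7 and C9 a single bond. The C2-C1 and C7-C4 double bonds are both drawn cis. C2, C4 and C7 each bear one hydrogen and no other substituent. C9 is a methyl carbon at the end of the chain, and H9 is one of its three hydrogens. With the methylene on the aryl-bearing carbon, the molecule is a conjugated triene.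

Now the changes. The H9-C9 bond breaks and the H9-C1 bond forms. C2-C1 drops to a single bond, and C7-C4 drops to a single bond. C4-C2 rises to a double bond, and C9-C7 rises to a double bond.

In the product, C1 is a methylene carbon with two hydrogens. It links the aryl-bearing carbon, whose own double bond and chlorophenyl ring stand on neither list of changes, to a diene whose C4-C2 double bond is drawn cis and whose far end, C9, is now a terminal methylene.

Both barriers count from the reactant at its lowest located minimum, at B3LYP-D3(BJ)/def2-SVP, with geometries and harmonic frequencies of that level, as an ideal gas at 298.15 K and 1 atm; in this class one molecule passes through the saddle point. Added here are the changes in zero-point energy and thermal enthalpy and the entropy term, which is minus the temperature times the change in entropy. The barrier goes from 39.5 kcal/mol in electronic energy to 38.1 kcal/mol in free energy: by -1.4 kcal/mol. 610 reactions counted for the class: a median correction of -1.9 kcal/mol, four in five between -2.9 kcal/mol and -1.1 kcal/mol; here it lies inside that range. A margin of 1.0 kcal/mol around the electronic barrier less 1.9 kcal/mol took in at least four in five of these reactions: keep it for a further reaction. For this reaction the median correction gives 37.6 kcal/mol, the computed barrier 38.1 kcal/mol: a gap of 0.5 kcal/mol, inside the margin.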